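`C[O:4][CH2:2][CH2:8]CO`

Three atoms make up the ring in which bonds break and form at the saddle point: C2, H2 and C8. What has to be known before any energy is quoted? The step itself, read from its structures. The reactant `C[O:4][CH2:2][CH2:8]CO` carries a methoxy oxygen, O4, on C2, and C2 is bonded to the methylene carbon C8, which continues to the carbon that bears the hydroxyl group. In `C[O:4][CH2:2][CH2:8]CO>>C[O+:4]=[CH-:2].OC[CH3:8]` the hydrogen H2 changes its carbon: C2-H2 breaks, C8-H2 forms. The link C2-C8 breaks in the same step, so one chain becomes two molecules. One is `[CH3:8]CO`, whose methyl end is C8 with the former H2 on it. The other is `[CH-:2]=[O+:4]C`, drawn with a positive formal charge on O4 and a negative one on C2, and in it O4-C2 rises to a double bond.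

A chain is cut and a charged pair is drawn on the smaller fragment. How high does the saddle point stand above the reactant? And how much does that height depend on the level at which it is evaluated? A convention is needed before any answer: barriers are counted from the minimum at the reactant end of the path; unless something else is named they are given in electronic energy, in the gas phase, at B3LYP-D3(BJ)/def2-SVP. That level is also the one at which the geometries were found.

Taking the functionals in turn, the calculation gives this: with the saddle point and the minima on both sides kept as optimised at B3LYP-D3(BJ)/def2-SVP, the barrier in electronic energy above the minimum at the reactant end of the path in the gas phase comes to 81.4 kcal/mol at B3LYP/def2-SVP, 86.0 kcal/mol at M06-2X/def2-TZVP, 85.3 kcal/mol at ωB97M-V/def2-TZVP and 81.3 kcal/mol at B3LYP-D3(BJ)/def2-SVP.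

What lies at the other end of the path? At the geometry's own level the calculation gives a reaction energy of 66.2 kcal/mol in electronic energy between the minima at the two ends of the path at B3LYP-D3(BJ)/def2-SVP in the gas phase. With the dispersion term left out it gives a reaction energy of 64.0 kcal/mol in electronic energy between the minima at the two ends of the path at B3LYP/def2-SVP//B3LYP-D3(BJ)/def2-SVP in the gas phase. The next functional yields a reaction energy of 67.3 kcal/mol in electronic energy between the minima at the two ends of the path at M06-2X/def2-TZVP//B3LYP-D3(BJ)/def2-SVP in the gas phase. The remaining one yields a reaction energy of 64.5 kcal/mol in electronic energy between the minima at the two ends of the path at ωB97M-V/def2-TZVP//B3LYP-D3(BJ)/def2-SVP in the gas phase.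

Now the sceptic's real question: by how much does the barrier move against the geometry's own level? For the dispersion term the calculation finds that at B3LYP-D3(BJ)/def2-SVP, in electronic energy, the D3(BJ) dispersion term moves the barrier, counted from the minimum at the reactant end of the path, by 0.0 kcal/mol, which counts as about the same. What of the change of functional and basis set? The calculation finds that going from B3LYP-D3(BJ)/def2-SVP to M06-2X/def2-TZVP//B3LYP-D3(BJ)/def2-SVP, in electronic energy in the gas phase, raises the barrier, counted from the minimum at the reactant end of the path, by 4.7 kcal/mol. For the remaining level it finds that going from B3LYP-D3(BJ)/def2-SVP to ωB97M-V/def2-TZVP//B3LYP-D3(BJ)/def2-SVP, in electronic energy in the gas phase, raises the barrier, counted from the minimum at the reactant end of the path, by 4.0 kcal/mol.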